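Which bonds change in the step `C=[CH:2][N:8](C)[C:9](C)=[O:4]>>C=[CH:2][O:4]/[C:9](C)=[N:8]/C`, and what do two kinds of calculation give for its barrier, set beside the other steps of its class? As drawn, N8 carries three carbon groups and no hydrogen: a methyl group, a vinyl group attached through its inner carbon C2, and an acetyl group attached through its carbonyl carbon C9. C2 bears one hydrogen and is joined by a double bond to a terminal methylene carbon, while C9 bears a methyl group and the carbonyl oxygen O4. A carbon-oxygen bond forms, a carbon-nitrogen bond breaks, a carbon-nitrogen single bond becomes a double bond and a carbon-oxygen double bond becomes a single bond: this pattern the step shares with the other members of its class, steps that start from one molecule, all from two public data sets, all recomputed alike. Membership goes by the changing bonds and by which of them share an atom, not by what else the molecule bears; the largest member has 10 non-hydrogen atoms. The reactant is a tertiary amide with the vinyl group on its nitrogen, and the product is an isomer of it. N8-C2 breaks and C2-O4 forms, with C2 as the carbon that exchanges nitrogen for oxygen. N8-C9 rises to a double bond and C9-O4 drops to a single bond. At the saddle point, C2, N8, C9 and O4 form a ring of four atoms. The product is an imidate: O4 now bears the vinyl group, and the new double bond between C9 and N8 has the methyl group on N8 trans to O4 as drawn. On geometries from B3LYP-D3(BJ)/def2-SVP throughout: electronic energies in the gas phase, with barriers from the minimum at the reactant end of the path. Between B3LYP-D3(BJ)/def2-SVP and ωB97M-V/def2-TZVP this step's barrier moves by -1.8 kcal/mol: from 61.6 kcal/mol to 59.8 kcal/mol. That move has a median of -1.3 kcal/mol in its class (122 steps computed alike) and runs from -2.6 kcal/mol to +2.0 kcal/mol in eight of ten: this step lies inside that span. The class moves by -1.3 kcal/mol in the median, by less than its allowance; on a single step the median may help or not; the barrier at ωB97M-V/def2-TZVP of a next step computed alike is estimated by its barrier at B3LYP-D3(BJ)/def2-SVP with the class's median added, give or take 3.3 kcal/mol: in the class itself that held for eight of ten or more of the steps. With nothing added this step's barrier at B3LYP-D3(BJ)/def2-SVP lies 1.8 kcal/mol from the one at ωB97M-V/def2-TZVP; the class's median brings it to 60.3 kcal/mol, which is 0.5 kcal/mol off: within the allowance. This step is one of the 122 steps counted.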